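`Fc1ccc(/[CH:7]=[S+:8]/[O-:3])cc1.FC(F)(F)[C:9]#[CH:4]`

A para-fluorophenyl ring and one hydrogen sit on C7, which is doubly bonded to S8, and S8 in turn carries O3, with a formal positive charge on S8 and a formal negative charge on O3. In the other partner a trifluoromethyl group sits on C9, while C4, at the other end of the triple bond C9-C4, carries a single hydrogen. The reaction as drawn is `Fc1ccc(/[CH:7]=[S+:8]/[O-:3])cc1.FC(F)(F)[C:9]#[CH:4]>>Fc1ccc([C@@H:7]2[S:8][O:3][CH:4]=[C:9]2C(F)(F)F)cc1`. Reading the labels across the arrow, one new bond joins C7 to C9 and another joins O3 to C4, so two bonds form. The carbon bearing the aryl ring thus ends up bonded to the carbon bearing the trifluoromethyl group, and the hydrogen-bearing end of the triple bond ends up bonded to oxygen. C7-S8 drops to a single bond, and C9-C4, drawn triple in the reactant, is drawn double in the product. O3-S8 is drawn single on both sides, and the two formal charges are absent from the product. The product is a five-membered ring, running C7, S8, O3, C4, C9 and back to C7, with its one double bond between C4 and C9. S8 now has just two neighbours, C7 and O3, and C4 keeps its hydrogen beside the new link to O3. C7 carries four different groups in the product: hydrogen, the aryl ring, S8 and C9. The para-fluorophenyl ring and the trifluoromethyl group take no part in the bond changes and stay on C7 and C9. At the saddle point of this step the reacting atoms C7, S8, O3, C4 and C9 form a ring of five atoms.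

Each number in a solvent rests on single points at the gas-phase geometries, in electronic energy at B3LYP-D3(BJ)/def2-SVP, and is set against the gas phase; the barrier is counted from the complex of the two partners; up to 0.5 kcal/mol counts as about the same. For this ring closure the calculation gives a barrier of 13.4 kcal/mol in the gas phase. Acetonitrile raises the barrier by 0.2 kcal/mol in the conductor-like model and lowers it by 0.2 kcal/mol in SMD: both count as about the same as in the gas phase. Toluene raises the barrier by 0.1 kcal/mol in the conductor-like model and lowers it by 0.2 kcal/mol in SMD: both count as about the same as in the gas phase. In the conductor-like model the barrier comes out about the same in acetonitrile and in toluene: 0.1 kcal/mol apart. The charges are IAO charges. The labelled atoms are C7, S8 and O3 of the first partner and C9 and C4 of the second; at them C7-C9 and O3-C4 form, C7-S8 drops to a single bond, and C9-C4 passes from a triple to a double bond as drawn. At the transition state the labelled atoms bear 0.39 e less charge, signs aside, than at the reactant end of the path. Take 100 steps computed alike whose labelled atoms bear over 0.10 e less charge, signs aside, at the transition state: acetonitrile in the conductor-like model lowers the barrier in 31 of them, leaves it about the same in 35 and raises it in 34; this step is among the 35 with about the same barrier; in SMD acetonitrile leaves this step's barrier about the same.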